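Both paths start from the same two molecules, the ketene `CC[C:6](C)=[C:2]=O` and the aldehyde `COC(=O)OC[CH:1]=[O:3]`, and both change the same bonds. In the ketene, C6 carries a methyl group and an ethyl group and is doubly bonded to C2, which is also doubly bonded to its own oxygen. In the aldehyde, C1 is the carbonyl carbon and O3 its oxygen, and a methylene group links C1 to the methyl carbonate. Two bonds form: C6-C1 joins the substituted ketene carbon to the aldehyde carbon, and C2-O3 joins the central ketene carbon to the aldehyde oxygen. C6-C2 drops to a single bond, and C1-O3 drops to a single bond. The product is a lactone with a four-membered ring of three carbons and one oxygen. Every atom of the two starting molecules ends up in it. C2 keeps its own oxygen as the lactone carbonyl, O3 becomes the ring oxygen, and C1 bears a hydrogen and the methylene arm. The ethyl, methyl and carbonate groups stand outside the changing bonds.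

The fork lies in the configuration of the ring. C1 and C6 are both stereocentres of the product; C1 is drawn alike on the two sides, and C6 differs. One path goes by the name trans lactone and ends at `CC[C@@]1(C)C(=O)O[C@@H]1COC(=O)OC`; the other goes by the name cis lactone and ends at `CC[C@]1(C)C(=O)O[C@@H]1COC(=O)OC`. How far along is each path at its saddle point? How high is each barrier, and do the two paths differ in height at all? How evenly do the two new bonds share the change on each path?

By bond order is meant the Wiberg bond order in the IAO basis, at B3LYP-D3(BJ)/def2-SVP. As for the position of the saddle point on each path, the transition state is early in both paths.

Now the heights of the two saddle points. Unless something else is named, an energy here is an electronic energy at ωB97M-V/def2-TZVP on geometries from B3LYP-D3(BJ)/def2-SVP in the gas phase, and a barrier is counted from the separated molecules. Setting the two paths side by side, the barrier in electronic energy above the separated molecules at ωB97M-V/def2-TZVP//B3LYP-D3(BJ)/def2-SVP in the gas phase on the cis lactone path, 23.3 kcal/mol, and that on the trans lactone path, 23.4 kcal/mol, are about the same. The barrier in electronic energy above the separated molecules at ωB97M-V/def2-TZVP//B3LYP-D3(BJ)/def2-SVP in the gas phase of the trans lactone path and that of the cis lactone path lie 0.1 kcal/mol apart, which counts as about the same. On the choice between the two branches of the fork, the cis lactone path and the trans lactone path lie too close to name a winner.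

What sets the two transition states apart? The next place to look is the pair of new bonds, C6-C1 and C2-O3, on each path. In the calculation, the synchronicity at the transition state of the cis lactone path, 0.87, is smaller than that at the transition state of the trans lactone path, 0.94. The two paths are about the same in the mean share of their change in bond order that the two forming bonds have made, the share of its change in bond order that C6-C1 has made and the share of its change in bond order that C2-O3 has made, all at the transition state.

What of the two products, each set against the starting molecules? The reaction energy in electronic energy between the separate, relaxed molecules of the two sides at ωB97M-V/def2-TZVP//B3LYP-D3(BJ)/def2-SVP in the gas phase on the cis lactone path, -36.9 kcal/mol, and that on the trans lactone path, -37.8 kcal/mol, are about the same. One further pair of barriers comes from the method that supplied the geometries. The barrier in electronic energy above the separated molecules at B3LYP-D3(BJ)/def2-SVP in the gas phase on the cis lactone path, 19.2 kcal/mol, and that on the trans lactone path, 18.9 kcal/mol, are about the same.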